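In `[H]/[N:5]=[CH:1]/OC` the carbon C1 carries a methoxy group and one hydrogen, and a double bond joins it to N5, which carries one hydrogen of its own. In `C[CH:7](N)[NH2:4]` the carbon C7 carries a methyl group, the hydrogen H7, one amino group and a second amino group, N4, to which H4 belongs. C7 is thus bonded to two nitrogens, and C1 is bonded to one nitrogen and one oxygen.

The reaction as drawn is `[H]/[N:5]=[CH:1]/OC.C[CH:7](N)[NH2:4]>>[H]/[N:4]=[C:7](\C)N.CO[CH2:1][NH2:5]`. Reading from left to right, H7 passes from C7 to C1, and H4 passes from N4 to N5. One partner gives up both hydrogens, and the other takes up both. Two bonds form, H7-C1 and H4-N5, and two break, C7-H7 and N4-H4. C1-N5 drops to a single bond, and C7-N4 rises to a double bond. On the right, C1 carries the methoxy group, two hydrogens and N5, all by single bonds, and N5 has become an amino group. C7 keeps its methyl group and its other amino group. No bond between two heavy atoms forms or breaks in the drawing. In the calculation the reacting atoms form a ring of six atoms at the transition state, running through C1, H7, C7, N4, H4 and N5 and back to C1.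

Two questions stay open. Where along the path does the transition state lie? And do the four bonds to H7 and H4 change together or one after the other?

What follows is electronic energy at B3LYP-D3(BJ)/def2-SVP in the gas phase wherever nothing else is named, with each barrier counted from the complex of the two partners. Throughout, bond orders are Wiberg bond orders in the IAO basis. The place to look is the set of four bonds around H7 and H4, taken at a point near the start of the stretch. At 2% of the stretch of the path in which the bonds change the electronic energy at B3LYP-D3(BJ)/def2-SVP in the gas phase is 14.5 kcal/mol above the complex of the two partners, with H7-C1 at 1.84 Å (bond order 0.06), H4-N5 at 1.86 Å (0.08), C7-H7 at 1.12 Å (0.86), N4-H4 at 1.03 Å (0.84).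

Attention now moves to the top of the path. The transition state comes at 52% of the stretch of the path in which the bonds change, and judged by how far the bond changes have come, the transition state is central. This saddle point defines a barrier in electronic energy above the complex of the two partners at B3LYP-D3(BJ)/def2-SVP in the gas phase that comes to 39.2 kcal/mol. Beside it stands a barrier in electronic energy above the complex of the two partners at ωB97M-V/def2-TZVP//B3LYP-D3(BJ)/def2-SVP in the gas phase that comes to 45.5 kcal/mol. The same four bonds are the ones to read at the saddle point. At 52% of the stretch of the path in which the bonds change the electronic energy at B3LYP-D3(BJ)/def2-SVP in the gas phase is 39.2 kcal/mol above the complex of the two partners, with H7-C1 at 1.33 Å (bond order 0.52), H4-N5 at 1.42 Å (0.35), C7-H7 at 1.46 Å (0.38), N4-H4 at 1.19 Å (0.57).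

The point at 52% of that stretch is not the path's end: its energy stands 43.5 kcal/mol above the minimum at the product end of the path. The step as a whole has a -4.3 kcal/mol reaction energy in electronic energy between the minima at the two ends of the path at B3LYP-D3(BJ)/def2-SVP in the gas phase.

How many stages does the path have? The path has a single stage. In which sequence do the four bonds around the two moving hydrogens change? For H7, C7-H7 reaches half of its change at 49% of the stretch of the path in which the bonds change, and H7-C1 reaches half of its change at 50% of that stretch. For H4, N4-H4 reaches half of its change at 56% of that stretch, and H4-N5 reaches half of its change at 56% of that stretch. Comparing the bonds at the saddle point, at the transition state, C7-H7 and H7-C1 are about equally far along, and N4-H4 and H4-N5 are about equally far along at the transition state. Across the two hydrogens, at the transition state, C7-H7 is further along than N4-H4.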